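`Clc1ccc([C:3]#[N+:8][S-:9])cc1.CO[CH:7]=[CH2:6]>>CO[C@@H:7]1[S:9][N:8]=[C:3](c2ccc(Cl)cc2)[CH2:6]1`

`Fc1ccccc1[C:3]#[N+:8][S-:9].CO[CH:7]=[CH2:6]>>CO[C@@H:7]1[S:9][N:8]=[C:3](c2ccccc2F)[CH2:6]1`

The two reactions drawn here belong to one class: read from left to right, each is a 1,3-dipolar cycloaddition of a nitrile sulfide to an alkene.

The single change between the two structures is the aryl group on C3: the 4-chlorophenyl member carries chlorine on the ring carbon opposite the one bonded to C3, and the 2-fluorophenyl member carries fluorine on a ring carbon adjacent to that one. C3 gains a bond in the reaction, so the changed group stands directly on a reacting atom, and each halogen lies on the aryl ring beyond it. Everything else is the same in both reactions. Each nitrile sulfide holds the chain C3, N8, S9, with a triple bond between C3 and N8, a formal positive charge on N8 and a formal negative charge on S9. The partner in both is methyl vinyl ether, whose double bond joins C7, which bears the methoxy group, to the methylene end C6. Two bonds form: C3-C6 and S9-C7. No bond breaks as drawn. C6-C7 drops to a single bond, and C3-N8 stands as a double bond in the product. Each product is a five-membered dihydroisothiazole ring of three carbons, one nitrogen and one sulfur. In that ring S9 stays bonded to N8, C7 keeps the methoxy group, and C3 keeps its aryl group.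

Gaps of 1.0 kcal/mol or less are left uncalled; the zero of both barriers is the separated molecules; both kinds of energy are computed on one set of geometries, optimised at B3LYP-D3(BJ)/def2-SVP, with the harmonic frequencies from there; the level B3LYP-D3(BJ)/def2-SVP and the gas phase apply to every barrier here; 298.15 K and 1 atm, ideal gas, are the conditions of the free energies; from two separated molecules a barrier in free energy also counts the free motion that is lost when the two move as one at the saddle point, which the electronic energy leaves out. In electronic energy, the 4-chlorophenyl member has a barrier of 3.6 kcal/mol and the 2-fluorophenyl member one of 4.4 kcal/mol, a gap of 0.8 kcal/mol: too close to call. For the 4-chlorophenyl member the barrier in free energy is 15.7 kcal/mol, for the 2-fluorophenyl member it is 16.9 kcal/mol; the gap is 1.2 kcal/mol, and the lower barrier is the 4-chlorophenyl member's. From electronic energy to free energy the 4-chlorophenyl member's barrier moves by +12.1 kcal/mol and the 2-fluorophenyl member's by +12.5 kcal/mol; the gap, the 2-fluorophenyl member's barrier less the 4-chlorophenyl member's, goes from +0.8 kcal/mol to +1.2 kcal/mol: a move of 0.4 kcal/mol. Taking the counted pairs of the class together, 522 pairs of 364 reactions, the sizes of the moves have these medians: 13.0 kcal/mol for a barrier, 0.5 kcal/mol for a gap; for eight of ten gaps the move is 1.0 kcal/mol or less; of the 284 pairs whose gap is called in electronic energy, the order in free energy is the same in 229, the reverse in 1 and too close to call in 54; this pair is among those counted. Should a further pair of this class come up, the gap in free energy is usually found within 1.0 kcal/mol of the gap in electronic energy; a single barrier is another matter: its median move, 13.0 kcal/mol, is at least twice the gap's, 0.5 kcal/mol; these numbers are on the change of the kind of energy alone, not on how true the harmonic treatment is. With 0.4 kcal/mol, the move of this pair's gap lies within the allowance of 1.0 kcal/mol; and an order that cannot be called in electronic energy is called in free energy: the lower barrier is the 4-chlorophenyl member's.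

How often such an estimate holds was counted on some computed cases of the class; for further cases it may hold less often.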